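What has to be known before any energy is quoted? Begin with the drawn structures. In `[H]/[N:8]=[NH+:7]\[CH-:9]C` the carbon C9 carries a methyl group and a formal negative charge. It is bonded to N7, which carries a hydrogen and a formal positive charge, and N7 is double-bonded to N8, which carries one hydrogen. In `N[CH2:1]O` the carbon C1 carries an amino group, a hydroxyl group and the hydrogen H1. The product `C[CH:9]([NH:7][NH2:8])[CH:1](N)O` has C1 bonded to C9, and the former H1 is bonded to N8. So C1-C9 forms, N8-H1 forms and C1-H1 breaks, while N7-N8 drops to a single bond. At the saddle point the reacting atoms form a ring of five atoms.

Where do the structures come from? The saddle point and the minima on both sides were optimised at B3LYP-D3(BJ)/def2-SVP, and every other level here is a single point on those geometries. Two questions stay open. How high is the barrier of this step, and how far does the number differ from level to level? One convention comes first: energies are given in electronic energy at B3LYP-D3(BJ)/def2-SVP in the gas phase, unless something else is named, and a barrier is counted from the separated molecules.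

Take the differences one level at a time. What of B3LYP/def2-SVP? In the calculation, going from B3LYP-D3(BJ)/def2-SVP to B3LYP/def2-SVP//B3LYP-D3(BJ)/def2-SVP, in electronic energy in the gas phase, raises the barrier, counted from the separated molecules, by 5.4 kcal/mol. What of M06-2X/def2-TZVP? Here going from B3LYP-D3(BJ)/def2-SVP to M06-2X/def2-TZVP//B3LYP-D3(BJ)/def2-SVP, in electronic energy in the gas phase, raises the barrier, counted from the separated molecules, by 4.6 kcal/mol. And what of ωB97M-V/def2-TZVP? For this one, going from B3LYP-D3(BJ)/def2-SVP to ωB97M-V/def2-TZVP//B3LYP-D3(BJ)/def2-SVP, in electronic energy in the gas phase, raises the barrier, counted from the separated molecules, by 3.6 kcal/mol.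

A shift alone leaves the height open. What are the barriers themselves? In the computed energies, keeping the structures of the saddle point and of the minima on both sides as B3LYP-D3(BJ)/def2-SVP gave them, the barrier in electronic energy above the separated molecules in the gas phase is 33.6 kcal/mol at B3LYP-D3(BJ)/def2-SVP, 39.0 kcal/mol at B3LYP/def2-SVP, 38.1 kcal/mol at M06-2X/def2-TZVP and 37.2 kcal/mol at ωB97M-V/def2-TZVP.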